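Bonds to make and break in `C/[N+:2]([CH2-:8])=[CH:1]/C.C1CC1[C:3]#[CH:5]>>C[N:2]1[CH2:8][CH:5]=[C:3](C2CC2)[C@@H:1]1C`: C1-C3 and C8-C5 form, nothing comes apart outright, C1-N2 drops to a single bond and C3-C5 drops from a triple to a double bond. One molecule is a neutral species with separated charges: N2 carries a formal plus charge and a methyl group, with a double bond to C1 and a single bond to C8. C8 is a methylene end with the formal minus charge; C1 bears one hydrogen and a methyl group, and as drawn that methyl stands trans to the methyl on N2. The other molecule is ethynylcyclopropane: a carbon-carbon triple bond between C3, which carries the cyclopropyl ring, and C5, which carries one hydrogen. The product is a five-membered ring with one nitrogen and one carbon-carbon double bond. In it N2 is a neutral amine nitrogen, C1 is a stereocentre, C3 and C5 are the two ends of the double bond, and C8 is a ring methylene between N2 and C5. The numbers of 33 reactions of our own computing, each, as drawn, a 1,3-dipolar cycloaddition of an azomethine ylide to an alkyne, stand together on a card (a summary in numbers, counted over reactions of one class) of this reaction's class; they all pair an azomethine ylide with a terminal alkyne; of each the card counts the path that bonds the substituted carbon of the alkyne to the substituted carbon end of the dipole and takes the dipole in the form with the group on its substituted carbon end trans to its N-methyl group; their size: 8 to 11 non-hydrogen atoms in all. The setting: electronic energy, ωB97M-V/def2-TZVP//B3LYP-D3(BJ)/def2-SVP, the gas phase; a barrier is measured from the separated molecules. The barriers on the card centre on a median of 1.0 kcal/mol and, for eight of ten, stay between -1.0 kcal/mol and 3.8 kcal/mol; a minus sign means a saddle point that lies below the separated molecules. The card's test on itself: each member is left out in turn and given the median of the others; the mean absolute error is 1.9 kcal/mol, and 58% of the estimates lie within two kcal/mol. The card's estimate for this reaction, made without it, comes to 0.9 kcal/mol. This reaction's barrier from the calculation itself is 2.9 kcal/mol. Held against the range that eight in ten of the card's barriers fill, this barrier lies inside it. By 2.0 kcal/mol the estimate is too low: a miss about as large as the card's mean error, 1.9 kcal/mol. The two forming bonds go by length on the card: the shorter of each reaction with the shorter ones, the longer with the longer; at the saddle point, eight of ten of the card's reactions show the shorter forming bond (C8-C5 here) at 2.29 Å to 2.53 Å; estimate 2.44 Å, calculation 2.47 Å; eight of ten of the card's reactions show the longer forming bond (C1-C3 here) at 2.52 Å to 2.72 Å; estimate 2.61 Å, calculation 2.49 Å.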